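`O=[C:2]1[O:5][CH2:6][CH:3]=[CH:8][C@@H:4]1C1CC1`

On C4 of this cyclic ester sits a cyclopropyl group, and next to C4 stand the carbonyl carbon C2 and the alkene carbon C8. The step as drawn is `O=[C:2]1[O:5][CH2:6][CH:3]=[CH:8][C@@H:4]1C1CC1>>O=[C:2]=[O:5].C1CC1/[CH:4]=[CH:8]\[CH:3]=[CH2:6]`. Besides that group, C4 carries one hydrogen, and it is the one stereocentre of the reactant. C2 is joined to the ring oxygen O5, O5 leads on to the methylene carbon C6, and C6 is joined to the alkene carbon C3. The ring therefore has six atoms, C2, O5, C6, C3, C8 and C4, and its one carbon-carbon double bond is C8-C3.

The two sides of the arrow show what has to happen. C2 leaves with its two oxygens as carbon dioxide, so two bonds of the ring break: C4-C2 and C6-O5. Each of these stands one atom away from C8-C3. The four carbons that remain, C4, C8, C3 and C6, make up an open chain, and their bonding is redrawn: C4-C8 rises to a double bond, C3-C6 rises to a double bond, and C8-C3 drops to a single bond. O5-C2 also rises to a double bond, which gives carbon dioxide its second carbon-oxygen double bond. The cyclopropyl group stays on C4, and its three-membered ring is intact on both sides of the arrow. In the drawn diene this group stands cis to C3 across C4-C8, and C6 is the terminal methylene end.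

Energies are electronic, at B3LYP-D3(BJ)/def2-SVP; the barrier is counted from the minimum at the reactant end of the path; each number in a solvent rests on single points at the gas-phase geometries and is set against the gas phase; 0.5 kcal/mol or less counts as about the same. The calculation finds a barrier of 43.1 kcal/mol in the gas phase for this loss of carbon dioxide. In the conductor-like model acetonitrile lowers the barrier by 1.4 kcal/mol and toluene lowers it by 0.7 kcal/mol. In SMD acetonitrile lowers the barrier by 1.0 kcal/mol and toluene lowers it by 0.4 kcal/mol: the second counts as about the same as in the gas phase. The carbonyl oxygen on C2 carries no label and stays doubly bonded to C2 on both sides of the arrow. Which of the two continuum models is used, the conductor-like one or SMD, moves the barrier by no more than 0.5 kcal/mol for either solvent. C8 and C3 each carry one hydrogen on both sides of the arrow, and C6 keeps its two hydrogens. The charges are IAO charges. The labelled atoms are the carbonyl carbon C2, the ring oxygen O5, the methylene carbon C6, the alkene carbons C3 and C8, and C4, the carbon that bears the cyclopropyl group; at them C4-C2 and C6-O5 break, C4-C8, C3-C6 and O5-C2 rise to double bonds, and C8-C3 drops to a single bond. At the transition state the labelled atoms bear about as much charge, signs aside, as at the reactant end of the path. Of every 100 steps computed alike whose labelled atoms bear about as much charge, signs aside, at the transition state, acetonitrile in the conductor-like model lowers the barrier in 48, leaves it about the same in 35 and raises it in 17: this step is one of the 48 with the lower barrier; in SMD acetonitrile lowers this step's barrier.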